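Take the two structures as drawn, and look at what sits on the atoms that react: `COc1ccc(/[C:5](=[N:4]\C)[O:3][C:1](C)=O)cc1>>COc1ccc([C:5]([N:4](C)[C:1](C)=O)=[O:3])cc1`. As drawn, from left to right, this step is a Mumm rearrangement.

What do you see on the left? C5 carries a benzene ring, with a methoxy group para to C5, and two further partners: N4 by a double bond and O3 by a single bond. N4 bears a methyl group. O3 is the bridge to C1. And what is C1? It is the carbonyl carbon of an acetyl group, with its own doubly bonded oxygen and a methyl group. So the acetyl group is held on oxygen here. How are the reacting atoms connected? N4, C5, O3 and C1 stand in a row, with C5 and O3 between N4 and C1. None of these four atoms carries a hydrogen.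

Now compare the right side. Which connections differ? One bond forms and one breaks: N4-C1 forms and O3-C1 breaks, so C1 passes from O3 to N4. C5-O3 rises to a double bond, and C5-N4 drops to a single bond. What molecule do you have then? An imide: N4 carries three carbon partners, namely the methyl group, the acetyl group through C1 and the para-methoxybenzoyl group through C5, and O3 is the carbonyl oxygen on C5.

The level is B3LYP-D3(BJ)/def2-SVP throughout, and the kind of energy is electronic; the geometries are those optimised in the gas phase, and a solvent model enters by single-point energies on them; as its zero a barrier has the reactant at its lowest located minimum. This step's barrier stands at 16.7 kcal/mol in a conductor-like polarizable continuum model of acetonitrile and at 16.1 kcal/mol in the SMD (solvation model based on density) continuum model of acetonitrile: the change of model shifts the barrier by -0.6 kcal/mol. Taking the 155 counted steps of the class together, the median of the shifts is -0.5 kcal/mol, and -0.8 kcal/mol to -0.3 kcal/mol is the span of eight in ten; this step belongs to those counted and lies within that span. When a further step of the class is taken up, the estimate of the barrier in the SMD model of acetonitrile is the value in the conductor-like model of acetonitrile less 0.5 kcal/mol; the margin on that is 0.3 kcal/mol, the farthest that the span runs from its median; the margin takes up the spread of the shift: how near a continuum model comes to a real solvent is another matter; the margin of this class is larger than half of its median shift (0.3 kcal/mol against 0.5 kcal/mol): in eight of ten counted steps the barrier shifts the same way, by -0.8 kcal/mol at one end and -0.3 kcal/mol at the other. For the step at hand, 16.7 kcal/mol less 0.5 kcal/mol gives 16.2 kcal/mol; in the SMD model of acetonitrile the calculation finds 16.1 kcal/mol; the two lie 0.1 kcal/mol apart, inside the margin; the barrier in the conductor-like model of acetonitrile, left as it is, lies 0.6 kcal/mol from the value computed in the SMD model of acetonitrile.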